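How close do the reacting atoms of this step stand at the saddle point, and what does reaching it cost?

The reaction as drawn is `O1[C@H]([C@H]([CH:7]=[CH2:8])[C@H](CC=O)C(=C1)C(=O)OC)O[C@H]1[C@@H]([C@@H](O)[C@H](O)[C@@H](CO)O1)O.[O-:9][N+:2]#[C:6]c1ccc(cc1)F>>C(O)[C@H]1O[C@H]([C@H](O)[C@@H](O)[C@@H]1O)O[C@H]1[C@@H]([C@@H](C(=CO1)C(OC)=O)CC=O)[C@@H:7]1[CH2:8][C:6](c2ccc(cc2)F)=[N:2][O:9]1`.

In kind, the step is a cycloaddition of a nitrile oxide to a terminal alkene.

Which bonds have to change? Two bonds form, C8-C6 and C7-O9, and the product carries a new five-membered ring holding one nitrogen and one oxygen. C8-C7 becomes a single bond. C6-N2 is a triple bond in the reactant and a double bond in the product.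

What sits on the reacting atoms? C8 is a terminal methylene end. C7 is bonded to a carbon of a six-membered ring that holds one oxygen. The neighbours of that carbon in the ring carry an oxygen-linked second ring and a side chain ending in an aldehyde. C6 carries the fluorophenyl ring, N2 bears a formal positive charge and O9 a formal negative one. Both geometries and energies stem from a neural network potential named OrbMol v2. The potential stands in for ωB97M-V with def2-TZVPD. A small network trained on related steps at the potential's target DFT level corrected both geometries and energies.

How far apart are the new partners at the transition state? The computed structure has a C8-C6 length of 2.16 Å and C7-O9 at 2.30 Å at the saddle. For comparison, the calculation shows a C8-C6 length of 1.50 Å at the product end of the path and C7-O9 measuring 1.45 Å at the product end of the path.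

How much bonding do those distances carry? Charges and Wiberg bond orders were taken from GFN2-xTB. The two new contacts come to a C8-C6 bond order of 0.27 in the transition state and a C7-O9 bond order of 0.18. Further computed values are a C8-C7 bond order of 1.70, a C6-N2 bond order of 2.07 and an N2-O9 bond order of 1.35.

Which partner gives up electrons? The substrate has given up electron density at the saddle point, and the fluorophenyl nitrile oxide has taken up electron density at the transition state.

How high does the barrier lie? Barriers are counted from the separate molecules, in gas-phase electronic energy. The computation shows an 11.7 kcal/mol barrier. The barrier belongs to one starting conformer.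

And where does the step end? The computed balance is a -50.8 kcal/mol reaction energy, between the separate, relaxed molecules of both sides.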